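The bonds to be made and changed carry the atom labels of the reaction as drawn: `COC(=O)[C:4](S(C)(=O)=O)=[N+:5]=[N-:2].CO[C:9]#[CH:3]>>COC(=O)[C@:4]1(S(C)(=O)=O)[N:5]=[N:2][CH:3]=[C:9]1OC`. The step drawn here, read from left to right, is a 1,3-dipolar cycloaddition of a diazo compound to an alkyne. The diazo compound is a methyl ester that also carries a methanesulfonyl group. Its diazo carbon, C4, bears no hydrogen: its two substituents are the carbonyl carbon of the ester group and the sulfur of the methanesulfonyl group. C4 is joined by a double bond to N5, and N5 by a double bond to the terminal nitrogen, N2. As drawn, N5 carries a formal positive charge and N2 a formal negative charge. The alkyne is methoxyethyne. Its two alkyne carbons, C9 and C3, are joined by a triple bond; C9 bears the oxygen of the methoxy group, and C3 bears one hydrogen.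

Two bonds form. C4-C9 forms between the diazo carbon and the alkyne carbon that bears the methoxy group. N2-C3 forms between the terminal nitrogen and the alkyne carbon that bears the hydrogen. C4-N5 drops to a single bond, and C9-C3 drops to a double bond. N5 and N2 are joined by a double bond in both drawings, and the product as drawn has no formal charge on either atom. At the saddle point, the reacting atoms C4, N5, N2, C3 and C9 form a ring of five atoms.

The product is a neutral five-membered ring of three carbons and two nitrogens. Its C4 is a ring carbon with four single bonds, drawn as a stereocentre, and it keeps the ester and methanesulfonyl groups; C9 keeps the methoxy group on the new ring double bond, and C3 keeps its hydrogen. Counted from the separated molecules; in this class two molecules meet at the saddle point; all at B3LYP-D3(BJ)/def2-SVP, geometries and harmonic frequencies too, as ideal gases at 298.15 K and 1 atm each. Added here are the changes in zero-point energy and thermal enthalpy and the entropy term, which is minus the temperature times the change in entropy. In electronic energy 14.4 kcal/mol, in free energy 27.3 kcal/mol: this reaction's correction comes to +12.9 kcal/mol. Two molecules become one unit at the saddle point, so free motion turns into vibration: the entropy term alone comes to +12.7 kcal/mol. 227 reactions of the class are counted: their median correction is +12.8 kcal/mol, and four of five run from +11.6 kcal/mol to +14.4 kcal/mol; here it lies inside that range. Among these reactions a correction of +12.8 kcal/mol brought the electronic barrier to the one in free energy, within a margin of 1.6 kcal/mol, in at least four cases in five. 14.4 kcal/mol plus 12.8 kcal/mol makes 27.2 kcal/mol; computed: 27.3 kcal/mol; the gap, 0.1 kcal/mol, lies inside the margin.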